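In the diazo compound `CC(=O)[CH:1]=[N+:4]=[N-:5]`, the carbon C1 bears an acetyl group and one hydrogen and is double-bonded to the central nitrogen N4, which carries the formal positive charge. The terminal nitrogen N5 carries the formal negative charge and has no substituent. The carbonyl carbon of the acetyl group is joined directly to C1, which places the carbonyl group next to a reacting atom. The partner `c1cc(C[C:6]#[CH:2])co1` is a terminal alkyne. Its carbon C2 bears one hydrogen, and its carbon C6 bears a methylene group. That methylene group links C6 to a furan ring, at a ring carbon that has no bond to the ring oxygen, and the furan ring itself has no bond to a reacting atom. In this step C1-C2 forms at one end of the dipole and N5-C6 forms at the other; in the same step C1-N4 drops to a single bond and C2-C6 drops to a double bond. No bond breaks. The product `CC(=O)[C@@H:1]1[N:4]=[N:5][C:6](Cc2ccoc2)=[CH:2]1` holds a new ring of five atoms, in which C1 is a saturated carbon and C2 and C6 are the two alkene carbons.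

We have computed 31 reactions of this reaction's class ourselves and counted them into a card (the numbers of one class's reactions, counted together); as drawn, each of them is a 1,3-dipolar cycloaddition of a diazo compound to an alkyne; they all pair a diazo compound with a terminal alkyne; the card takes, of each reaction, the path that bonds the substituted carbon of the alkyne to the nitrogen end of the dipole. All energies here are electronic, at ωB97M-V/def2-TZVP//B3LYP-D3(BJ)/def2-SVP in the gas phase, and a barrier is measured from the separated molecules. From 10.4 kcal/mol to 18.7 kcal/mol run the middle eight tenths of the card's barriers; the median of all is 15.5 kcal/mol. On its own members, one left out at a time, the card's estimate errs by 2.5 kcal/mol on the mean and stays within two kcal/mol for 55% of them. The other members' median gives this reaction 15.4 kcal/mol. Calculated, this reaction's barrier is 17.0 kcal/mol. That lies inside the span of the card's middle eight tenths. Estimate and calculation lie 1.6 kcal/mol apart, the estimate too low; on the mean the card errs by 2.5 kcal/mol, so this miss is the smaller. At the saddle point, for C1-C2 eight of ten of the card's reactions have 2.17 Å to 2.25 Å, the card estimates 2.23 Å, and the calculation gives 2.20 Å; for N5-C6 eight of ten of the card's reactions have 2.26 Å to 2.41 Å, the card estimates 2.36 Å, and the calculation gives 2.26 Å.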